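Which bonds have to change in `C[C@@H:4]1[CH:9]=[C:7](c2ccccc2)[CH2:5][C:8](=O)[O:1]1>>C/[CH:4]=[CH:9]/[C:7](c1ccccc1)=[CH2:5].O=[C:8]=[O:1]`, and what barrier does the calculation give for that step?

C5-C8 and C4-O1 are the two bonds that have to break, and no two atoms that start apart end up bonded. The step drawn here, read from left to right, is a retro-hetero-Diels-Alder loss of carbon dioxide from a 3,6-dihydro-2-pyranone to a diene.

Walk round the six-membered ring of the reactant. O1 is the ring oxygen, bonded to C8 on one side and to C4 on the other. C8 is the carbonyl carbon: it carries an oxygen outside the ring by a double bond and is joined to the methylene carbon C5. C5 bears two hydrogens and is joined to C7. C7 carries the phenyl group and is double-bonded to C9, which bears one hydrogen. C9 is joined to C4, the one stereocentre of the molecule, which carries the methyl group and one hydrogen.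

The two bonds that break are both ring bonds, and both touch the O1-C8 bond, one at each of its atoms. Cutting them divides the ring into two fragments. The three-atom fragment of O1, C8 and the carbonyl oxygen leaves as carbon dioxide: O1-C8 rises to a double bond, and C8 now bears two oxygens and nothing else. The four-carbon fragment is the diene: C5-C7 rises to a double bond, C9-C4 rises to a double bond, and C7-C9 drops to a single bond. C5 is now a terminal methylene, C7 bears the phenyl group, and C4 bears its methyl group and one hydrogen on a double bond drawn trans, its stereocentre gone.

Geometries from B3LYP-D3(BJ)/def2-SVP; on them electronic energies in the gas phase, barriers from the reactant at its lowest located minimum. This step's barrier is 39.3 kcal/mol at M06-2X/def2-TZVP and 37.7 kcal/mol at ωB97M-V/def2-TZVP: it moves by -1.6 kcal/mol. Among the 476 steps of its class computed alike the median move is -1.4 kcal/mol; between -1.8 kcal/mol and -0.9 kcal/mol lie eight of ten: this step lies inside that span. For a next step of this class computed alike: add the class's median to the barrier at M06-2X/def2-TZVP and allow for 0.5 kcal/mol: so near the sum came to the barrier at ωB97M-V/def2-TZVP in eight of ten or more of these steps. Tried on this step: 37.9 kcal/mol expected, 37.7 kcal/mol found at ωB97M-V/def2-TZVP: off by 0.2 kcal/mol, inside the allowance.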